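Let us start with what is drawn. The diene `[CH2:1]=[CH:8]/[CH:7]=[CH:5]/C` carries a methyl group on C5, while its other end, C1, is a plain methylene. The partner `O=C1C=CC(=O)[C:4](F)=[CH:3]1` is a six-membered ring with two carbonyl groups; C3 bears a hydrogen, C4 bears the fluorine, and each of the two sits next to a carbonyl carbon. In the product `C[C@H:5]1[CH:7]=[CH:8][CH2:1][C@@H:3]2C(=O)C=CC(=O)[C@@:4]21F` two new bonds appear: C1-C3 forms and C5-C4 forms, so a second six-membered ring is fused onto the old one. C4 ends up with four non-hydrogen neighbours, the fluorine among them.

Before any number goes on the board, we retell what a forecaster made of these structures. The forecaster reasoned that the methyl group enriches the diene and that the two carbonyl groups and the fluorine deplete the other partner. With that pairing, the barrier should come out below that of the unsubstituted parent cycloaddition. The forecaster thought the exo arrangement would cost something against endo. For the reaction energy, the forecaster argued that two pi bonds are traded for two sigma bonds, so it expected a strongly negative value. It reasoned that the quaternary fluorinated carbon and some lost conjugation in the quinone ring would take a part of that back.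

Now we need a convention: the level is ωB97M-V/def2-TZVP//B3LYP-D3(BJ)/def2-SVP in the gas phase and the energies are given in electronic energy, unless something else is named; a barrier is counted from the separated molecules. For this saddle point, with its ring of six reacting atoms in the exo shape, we write down a barrier in electronic energy above the separated molecules at ωB97M-V/def2-TZVP//B3LYP-D3(BJ)/def2-SVP in the gas phase that comes to 16.8 kcal/mol. The blind forecast of 15.0 kcal/mol for the barrier in electronic energy above the separated molecules at ωB97M-V/def2-TZVP//B3LYP-D3(BJ)/def2-SVP in the gas phase lies 1.8 kcal/mol under the calculated value and counts as a hit. On the other side of the hill, the blind forecast of -36.0 kcal/mol for the reaction energy in electronic energy between the separate, relaxed molecules of the two sides at ωB97M-V/def2-TZVP//B3LYP-D3(BJ)/def2-SVP in the gas phase lies 8.7 kcal/mol over the calculated value.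

That was one number for the barrier, and the same saddle point carries several. We walk through the kinds of energy. With the vibrational ground state included, going from electronic energy to electronic energy with zero-point energy at B3LYP-D3(BJ)/def2-SVP in the gas phase raises the barrier, counted from the separated molecules, by 1.6 kcal/mol. Next, going from electronic energy to enthalpy at B3LYP-D3(BJ)/def2-SVP in the gas phase moves the barrier, counted from the separated molecules, by 0.8 kcal/mol, which counts as about the same. The step to free energy comes next on the board: going from electronic energy to free energy (harmonic, 1 atm) at B3LYP-D3(BJ)/def2-SVP in the gas phase raises the barrier, counted from the separated molecules, by 15.3 kcal/mol. With the low modes handled after Grimme, going from electronic energy to free energy (low modes after Grimme, 1 atm) at B3LYP-D3(BJ)/def2-SVP in the gas phase raises the barrier, counted from the separated molecules, by 15.7 kcal/mol.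

The standard state of a free energy for dissolved species is a fixed reference concentration of one mole per litre for every species, in place of a fixed reference pressure. On that footing the calculation gives a barrier in free energy (low modes after Grimme, 1 M) above the separated molecules at ωB97M-V/def2-TZVP//B3LYP-D3(BJ)/def2-SVP in the gas phase that comes to 30.6 kcal/mol.

Then the level of theory, with the geometries left as they are: the barrier in electronic energy above the separated molecules in the gas phase, always with the saddle point and the minima on both sides as optimised at B3LYP-D3(BJ)/def2-SVP, comes to 9.1 kcal/mol at B3LYP-D3(BJ)/def2-SVP, 20.6 kcal/mol at B3LYP/6-31G(d), 12.8 kcal/mol at M06-2X/6-31G(d), 13.3 kcal/mol at ωB97X-D/def2-SVP and 16.8 kcal/mol at ωB97M-V/def2-TZVP. Against the geometry's own level we note three shifts. Set against B3LYP-D3(BJ)/def2-SVP, B3LYP/6-31G(d)//B3LYP-D3(BJ)/def2-SVP raises the barrier, counted from the separated molecules, by 11.6 kcal/mol, both in electronic energy in the gas phase. Set against B3LYP-D3(BJ)/def2-SVP, M06-2X/6-31G(d)//B3LYP-D3(BJ)/def2-SVP raises the barrier, counted from the separated molecules, by 3.8 kcal/mol, both in electronic energy in the gas phase. Set against B3LYP-D3(BJ)/def2-SVP, ωB97X-D/def2-SVP//B3LYP-D3(BJ)/def2-SVP raises the barrier, counted from the separated molecules, by 4.2 kcal/mol, both in electronic energy in the gas phase.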